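Which bonds have to be made and which broken, between which labelled atoms, when `C/[N:8]=[N+:1](\C)[N-:9]C(=O)CC#N.Br[C:5]#[CH:3]>>C[N:8]1[N:1](C)[N:9](C(=O)CC#N)[CH:3]=[C:5]1Br` is read from left to right?

As drawn, from left to right, this step is a 1,3-dipolar cycloaddition of an azimine to an alkyne.

N8-C5 and N9-C3 are the two bonds to make. Neither has a counterpart on the left of the arrow, where N8 and N9 belong to one molecule and C5 and C3 to the other. No bond breaks outright in the drawing. N8-N1 is a double bond in the azimine `C/[N:8]=[N+:1](\C)[N-:9]C(=O)CC#N` and drops to a single bond in the product. C5-C3 is a triple bond in the alkyne `[CH:3]#[C:5]Br` and drops to a double bond in the product. The three nitrogen atoms of the azimine form a chain with N1 in the middle, where N1 bears a formal positive charge and N9 a formal negative charge. N8 carries a methyl group, N1 a second methyl group, and N9 a cyanoacetyl group, attached through its carbonyl carbon. In the alkyne, C5 bears the bromine atom and C3 the hydrogen atom. The new bonds therefore join the bromine-bearing C5 to the methyl-bearing N8, and the hydrogen-bearing C3 to the acylated N9. The product `CN1C(Br)=CN(C(=O)CC#N)N1C` is one molecule with no formal charges, and its ring has five atoms: three nitrogens in a row and two carbons.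

Everything here is at B3LYP-D3(BJ)/def2-SVP in the gas phase, the geometries and harmonic frequencies too; the class is one in which two molecules become one; the two reaction energies told here are taken between the separate, relaxed molecules of the two sides, as the product side's energy less the reactant side's. For this step the calculation gives a reaction energy of -66.4 kcal/mol in electronic energy and of -62.5 kcal/mol with zero-point energy: its correction is +3.9 kcal/mol. Every vibration keeps some energy even at absolute zero, its zero-point energy; where two molecules join, part of their translation and rotation turns into new vibrations, which add to the product side's zero-point energy. Over all 22,029 computed steps in which two molecules become one, whatever their class, none larger than 28 non-hydrogen atoms, the middle one of the corrections is +4.5 kcal/mol; four in five stay between +3.4 kcal/mol and +5.6 kcal/mol; where no class is known, add 4.5 kcal/mol to the electronic reaction energy and keep a margin of 1.1 kcal/mol. That margin comes from the classes counted, most of them cycloadditions, and holds less often outside them. In this one class 413 steps are counted: median correction +4.1 kcal/mol, four fifths of them between +3.6 kcal/mol and +4.5 kcal/mol; this step lies inside that range. With the class known, add 4.1 kcal/mol to a further step's electronic reaction energy to get the one with zero-point energy, with a margin of 0.5 kcal/mol (how far that range reaches from its median); it is the correction's spread that the margin measures: how accurate the reaction energy is at this level is another matter. On this step the coarser rule gives -61.9 kcal/mol against -62.5 kcal/mol computed: 0.6 kcal/mol apart, inside the coarser rule's margin of 1.1 kcal/mol. The class's rule on this step: -66.4 kcal/mol plus 4.1 kcal/mol gives -62.3 kcal/mol, 0.2 kcal/mol from the computed -62.5 kcal/mol, inside the class's margin of 0.5 kcal/mol; here the class's rule comes nearer.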